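Here is the step on the board today: `CC(C)(C)/[N:3]=[C:7](\C)[O:6][C:4](C)=O>>CC(C)(C)[N:3]([C:4](C)=O)[C:7](C)=[O:6]`.

On seeing it, the forecaster reasoned that N3-C4 would form and O6-C4 would break in the same step. It pictured C4 held in a cyclic arrangement with N3, O6 and C7 at the transition state.

Read the drawing with me. On the left, C4 carries a methyl group and a carbonyl oxygen and is bonded to O6. O6 is bonded to C7, and C7 has a double bond to N3, which bears the tert-butyl group. On the right, N3 carries C4, C7 and the tert-butyl group, C7-O6 rises to a double bond, and C7-N3 drops to a single bond. As drawn, from left to right, this step is a Mumm rearrangement.

How high should the climb be? The forecaster argued that the cyclic arrangement would add an intrinsic cost. It reasoned that the tertiary alkyl group on N3 would hinder the approach of nitrogen to C4 and that this would raise the barrier again.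

Where should the transition state sit? The forecaster expected a strong driving force, since conjugation of a carbonyl with nitrogen should be worth much more than conjugation with oxygen. It concluded that the distortion at C4 would offset this and leave the transition state central.

And the two bonds at C4? The forecaster reasoned that N3-C4 should still be long with nitrogen only partway to bonding, and that O6-C4 should have stretched from a normal ester value.

Now you can open the calculation. The optimised saddle point has a single imaginary frequency of 333i cm-1.

Take the bond that forms. The path ends with an N3-C4 distance of 1.45 Å at the product end of the path, and the saddle point carries an N3-C4 distance of 1.89 Å at the transition state. The forecast of 1.95 Å for N3-C4 was 0.06 Å too long, which counts as a hit.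

Turn to the bond that breaks. The path starts with an O6-C4 distance of 1.38 Å at the reactant end of the path, and the saddle point carries an O6-C4 distance of 1.72 Å at the transition state. The forecast of 1.65 Å for O6-C4 was 0.07 Å too short, which counts as a hit. What does the motion across the saddle look like? Of the stretching of the two forming and breaking bonds in the imaginary mode, N3-C4 makes up 41%.

How far have the bonds come? Charges are IAO charges and bond orders are Wiberg bond orders in the IAO basis, at B3LYP-D3(BJ)/def2-SVP. At the saddle point you find N3-C4 with a bond order of 0.43 at the transition state and O6-C4 with a bond order of 0.52. Around C7 you find C7-O6 with a bond order of 1.27 and C7-N3 with a bond order of 1.57.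

Put two atoms side by side as well. For the oxygen, compare -0.34 e on O6 at the reactant end of the path with -0.43 e on O6 at the transition state. For the nitrogen, compare -0.34 e on N3 at the reactant end of the path with -0.29 e on N3 at the transition state.

Now measure the progress of the two bonds at C4. N3-C4 has covered 43% of the way to its product bond order, and O6-C4 has covered 48% of the way to its product bond order. On average the two forming and breaking bonds stand at 46% of their change in bond order. At the transition state, O6-C4 and N3-C4 are about equally far along.

And the position of the saddle point on the path? The blind forecast that the transition state would be central holds: the transition state is central.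

That leaves the energies, so you need the convention. What follows is electronic energy at ωB97M-V/def2-TZVP on geometries from B3LYP-D3(BJ)/def2-SVP in the gas phase wherever nothing else is named, with each barrier counted from the reactant at its lowest located minimum. The two sides of the step are separated by a reaction energy in electronic energy between the separate, relaxed molecules of the two sides at ωB97M-V/def2-TZVP//B3LYP-D3(BJ)/def2-SVP in the gas phase that comes to -7.4 kcal/mol.

What about the climb itself? On the geometries optimised at B3LYP-D3(BJ)/def2-SVP, the saddle point's and those of the minima on both sides, the barrier in electronic energy above the reactant at its lowest located minimum in the gas phase comes to 16.0 kcal/mol at B3LYP-D3(BJ)/def2-SVP, 17.5 kcal/mol at B3LYP/6-31G(d), 20.2 kcal/mol at M06-2X/def2-TZVP, 16.6 kcal/mol at ωB97X-D/6-311+G(d,p) and 17.8 kcal/mol at ωB97M-V/def2-TZVP. The blind forecast of 28.0 kcal/mol for the barrier in electronic energy above the reactant at its lowest located minimum at ωB97M-V/def2-TZVP//B3LYP-D3(BJ)/def2-SVP in the gas phase was 10.2 kcal/mol too high.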